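Student: My notes quote several barriers for this one rearrangement; what does "the barrier" mean here?

Tutor: Let us begin with the bonds, and come to the numbers when we need them. In `c1cncc(-c2c[c:5]([O:6][CH2:7][CH:11]=[CH2:3])[cH:2][cH:4][cH:9]2)c1` the oxygen O6 sits on the ring carbon C5 and carries an allyl chain, C7 then C11 then C3. To reach `C1=C(c2cccnc2)[CH:9]=[CH:4][C@H:2]([CH2:3][CH:11]=[CH2:7])[C:5]1=[O:6]`, C2-C3 forms and O6-C7 breaks. The bonds around them are redrawn in the same step. C5-O6 rises to a double bond, and C7-C11 rises to a double bond. C11-C3 drops to a single bond. The labelled atoms C2, C5, O6, C7, C11 and C3 make up a six-membered ring at the saddle point, which has the chair shape, and a changing bond, C4-C9, lies outside that ring. In the product C2 has become a carbon with four single bonds, bearing the allyl group and one hydrogen.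

How high is the climb to this saddle point? And does one saddle point have one barrier, or one for every way of evaluating its energy? A number means nothing until its convention is fixed. Here is ours: what follows is electronic energy at ωB97M-V/def2-TZVP on geometries from B3LYP-D3(BJ)/def2-SVP in the gas phase wherever nothing else is named, with each barrier counted from the reactant at its lowest located minimum. Under that convention the climb comes out as a 40.3 kcal/mol barrier in electronic energy above the reactant at its lowest located minimum at ωB97M-V/def2-TZVP//B3LYP-D3(BJ)/def2-SVP in the gas phase.

Now hold every geometry still and change only the method that evaluates the energy. What do the other methods return for the same structures? Side by side, keeping the structures of the saddle point and of the minima on both sides as B3LYP-D3(BJ)/def2-SVP gave them, the barrier in electronic energy above the reactant at its lowest located minimum in the gas phase is 34.5 kcal/mol at B3LYP-D3(BJ)/def2-SVP, 32.5 kcal/mol at B3LYP-D3(BJ)/6-31G(d), 37.7 kcal/mol at PBE0-D3(BJ)/def2-SVP, 40.4 kcal/mol at ωB97X-D/def2-TZVP and 40.3 kcal/mol at ωB97M-V/def2-TZVP.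

Your notes probably quote these as shifts against the method that produced the geometries. Changing the basis set alone comes next: set against B3LYP-D3(BJ)/def2-SVP, B3LYP-D3(BJ)/6-31G(d)//B3LYP-D3(BJ)/def2-SVP lowers the barrier, counted from the reactant at its lowest located minimum, by 2.0 kcal/mol, both in electronic energy in the gas phase. With another functional, set against B3LYP-D3(BJ)/def2-SVP, PBE0-D3(BJ)/def2-SVP//B3LYP-D3(BJ)/def2-SVP raises the barrier, counted from the reactant at its lowest located minimum, by 3.1 kcal/mol, both in electronic energy in the gas phase. Finally, set against B3LYP-D3(BJ)/def2-SVP, ωB97X-D/def2-TZVP//B3LYP-D3(BJ)/def2-SVP raises the barrier, counted from the reactant at its lowest located minimum, by 5.8 kcal/mol, both in electronic energy in the gas phase.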